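`C[N:3]=[N+:1]=[N-:5].CC(C)[C:4]1=[CH:7]CCC1`

Five atoms make up the ring in which the bonds change: N3, N1 and N5 of the azide chain, and C4 and C7 of the alkene. The reaction as drawn is `C[N:3]=[N+:1]=[N-:5].CC(C)[C:4]1=[CH:7]CCC1>>CC(C)[C@@:4]12CCC[C@@H:7]1[N:3](C)[N:1]=[N:5]2`. As drawn, from left to right, this step is a 1,3-dipolar cycloaddition of an azide to an alkene.

Start with the chain. N3 carries the methyl group and is drawn with a double bond to N1, the central nitrogen, which holds the formal plus charge. N5 stands at the open end of the chain and holds the formal minus charge. Now the alkene, which is part of a carbon ring of five atoms. C4 carries the isopropyl group and has a double bond to C7, and C7 carries one hydrogen.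

Two bonds form, N3-C7 and N5-C4. In the drawing, C7-C4 drops to a single bond, and N3-N1 drops to a single bond as well. The drawn product has no formal charges, and its new ring of five atoms shares C4 and C7 with the carbon ring. The methyl group stays on N3 and the isopropyl group stays on C4.

The drawing leaves open how the energy and these bonds run along the path. Unless something else is named, an energy here is an electronic energy at B3LYP-D3(BJ)/def2-SVP in the gas phase and a barrier is counted from the complex of the two partners. By bond order is meant the Wiberg bond order in the IAO basis.

Take the two pairs of atoms, N3 with C7 and N5 with C4. The point at 2% of the stretch of the path in which the bonds change has an electronic energy at B3LYP-D3(BJ)/def2-SVP in the gas phase of 11.6 kcal/mol above the complex of the two partners, with 2.54 Å for N3-C7 (bond order 0.06), 2.62 Å for N5-C4 (0.05).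

Where does the transition state lie? The transition state lies at 39% of the stretch of the path in which the bonds change. The climb to it is a barrier of 19.7 kcal/mol at B3LYP-D3(BJ)/def2-SVP in the gas phase, in electronic energy, above the complex of the two partners. Beside that stands a barrier of 24.0 kcal/mol at ωB97M-V/def2-TZVP//B3LYP-D3(BJ)/def2-SVP in the gas phase, in electronic energy, above the complex of the two partners.

How far have N3-C7 and N5-C4 come at that saddle point? At the transition state the two forming bonds stand, on average, at 32% of their change in bond order; under 40% counts as early and over 60% as late, so it is early; the per cent of the stretch measures something else, the place on the way.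

The path runs in one stage. Do N3-C7 and N5-C4 change one after the other, or together? Along the path N5-C4 and N3-C7 change together. N3-C7 has made half of its change by 54% of the stretch of the path in which the bonds change, and N5-C4 has made half of its change by 52% of that stretch.

Now look once more at N3 with C7 and N5 with C4. The point at 77% of the stretch of the path in which the bonds change has an electronic energy at B3LYP-D3(BJ)/def2-SVP in the gas phase of 2.4 kcal/mol above the complex of the two partners, with 1.79 Å for N3-C7 (bond order 0.75), 1.81 Å for N5-C4 (0.76). The path goes on beyond the point at 77% of that stretch: the energy there is still 28.3 kcal/mol above the minimum at the product end of the path. For the step as drawn, the calculation gives a -25.9 kcal/mol reaction energy at B3LYP-D3(BJ)/def2-SVP in the gas phase, in electronic energy, between the minima at the two ends of the path.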